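`Fc1ccccc1[C:6]#[N+:7][S-:4].COC[C:1]#[CH:5]`

Two bonds have to be made, C6-C5 and S4-C1, and the drawing marks none as broken. The reaction as drawn is `Fc1ccccc1[C:6]#[N+:7][S-:4].COC[C:1]#[CH:5]>>COC[c:1]1[s:4][n:7][c:6](-c2ccccc2F)[cH:5]1`.

As drawn, from left to right, this step is a 1,3-dipolar cycloaddition of a nitrile sulfide to an alkyne.

On the left, the nitrile sulfide `Fc1ccccc1[C:6]#[N+:7][S-:4]` is a chain of three atoms, C6, N7 and S4. C6 carries a phenyl ring with a fluorine on the ring carbon next to the point of attachment; N7 bears the formal positive charge and S4 the formal negative charge. The alkyne `[CH:5]#[C:1]COC` has C5 as the terminal carbon, which bears a hydrogen, and C1 as the inner carbon, which bears a methylene group linked to a methoxy oxygen.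

C6 is joined to C5 and S4 to C1 on the right, so a ring closes in which N7 is bonded to S4 and C6. The product `COC[c:1]1[cH:5][c:6](-c2ccccc2F)[n:7][s:4]1` holds a five-membered ring with one sulfur, one nitrogen and three carbons. There the methoxymethyl group stands on C1, next to S4, and the fluorophenyl ring on C6, next to N7; C5, with its hydrogen, lies between C1 and C6. C6-N7 and C5-C1 are each drawn as triple bonds on the left and as ring bonds on the right.

Two things are open: how high the path climbs, and where on it the transition state lies. Two conventions hold for what comes next. Barriers are counted from the complex of the two partners; unless something else is named they are given in electronic energy, in the gas phase, at B3LYP-D3(BJ)/def2-SVP. Bond orders are Wiberg bond orders in the IAO basis.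

How high does the path climb from the complex of the two partners? The climb comes out as a barrier of 15.1 kcal/mol in electronic energy above the complex of the two partners at B3LYP-D3(BJ)/def2-SVP in the gas phase. Right beside it stands a barrier of 16.3 kcal/mol in electronic energy above the complex of the two partners at ωB97M-V/def2-TZVP//B3LYP-D3(BJ)/def2-SVP in the gas phase.

Where does the transition state lie on the stretch in which the bonds change? The transition state comes at 22% of the stretch of the path in which the bonds change. Judged by how far the bond changes have come, the transition state is early.

The atoms to look at are C6 and C5, then S4 and C1. At 25% of the stretch of the path in which the bonds change the electronic energy at B3LYP-D3(BJ)/def2-SVP in the gas phase is 15.0 kcal/mol above the complex of the two partners, with C6-C5 at 2.21 Å (bond order 0.29), S4-C1 at 2.76 Å (0.24). The path has a single stage.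

What do C6-C5 and S4-C1 look like toward the close of the stretch in which they change? At 98% of the stretch of the path in which the bonds change the electronic energy at B3LYP-D3(BJ)/def2-SVP in the gas phase is 55.0 kcal/mol below the complex of the two partners, with C6-C5 at 1.47 Å (bond order 1.18), S4-C1 at 1.86 Å (1.09).

The point at 98% of that stretch is not the path's end: its energy stands 14.4 kcal/mol above the minimum at the product end of the path. The calculation gives a reaction energy in electronic energy between the minima at the two ends of the path at B3LYP-D3(BJ)/def2-SVP in the gas phase that comes to -69.4 kcal/mol. B3LYP-D3(BJ)/def2-SVP puts this step's reaction energy too high: on the same geometries ωB97M-V/def2-TZVP gives -78.7 kcal/mol.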